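`[Cl:8][C:5][Cl:7].CC(C)(c1cccc(Cl)c1)[C:1]#[CH:2]`

The bonds to be made are C5-C2 and C5-C1, and the reaction as drawn is `[Cl:8][C:5][Cl:7].CC(C)(c1cccc(Cl)c1)[C:1]#[CH:2]>>CC(C)(c1cccc(Cl)c1)[C:1]1=[CH:2][C@:5]1([Cl:8])[Cl:7]`.

As drawn, from left to right, this step is an addition of a singlet carbene to an alkyne (a cyclopropene forms).

The left side holds two separate molecules. One is dichlorocarbene, a single carbon, C5, drawn with just two bonds, one to Cl7 and one to Cl8, carrying no hydrogen and no formal charge. The other is a terminal alkyne whose two triply bonded carbons differ as drawn. C2 is the open end of the alkyne and bears one hydrogen. C1 is attached to a quaternary carbon, and that carbon carries two methyl groups and a benzene ring, with a chlorine on the ring in the meta position.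

The right side holds one molecule, a cyclopropene, and its three-membered ring consists of C1, C2 and C5. Of the two bonds that are new on this side, each joins the former carbene carbon to one end of the former alkyne. No sigma bond breaks anywhere in the drawing, and no atom departs, so the atoms of the product are exactly those of the two reactants. What is gone is one of the three bonds between C2 and C1: the C2-C1 link is drawn triple on the left and double on the right, where it is the double bond of the ring. C5 becomes the saturated ring carbon, with four bonds in the product, and the two chlorines stand on it.

In this class two molecules become one; the level is B3LYP-D3(BJ)/def2-SVP in the gas phase, for geometries and harmonic frequencies too; a reaction energy here is the product side's energy less the reactant side's, taken between the separate, relaxed molecules of the two sides; 298.15 K, every species an ideal gas at 1 atm.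

In electronic energy the reaction energy is -74.4 kcal/mol, in free energy -58.3 kcal/mol: this step's correction comes to +16.1 kcal/mol.

Two molecules end as one, so free motion has turned into vibration: the entropy term alone comes to +13.2 kcal/mol; zero-point energy and thermal enthalpy make up the other +2.9 kcal/mol of the correction.

Whatever the class, over 22,021 computed steps in which two molecules become one, the largest with 28 non-hydrogen atoms, +18.1 kcal/mol is the median correction, and from +16.1 kcal/mol to +19.7 kcal/mol lie four in five; so a step of no known class is estimated by its electronic reaction energy plus 18.1 kcal/mol, with 2.0 kcal/mol as the margin. The margin is too narrow for some kinds of joining, though, whose correction is only about 15 kcal/mol.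

Narrowed to this class (239 counted steps) the median correction is +16.0 kcal/mol and four in five fall between +15.2 kcal/mol and +16.9 kcal/mol; this step lies inside that range.

The reaction energy in free energy of a further step of this class is estimated by its electronic reaction energy plus 16.0 kcal/mol, the margin being 0.9 kcal/mol (how far that range reaches from its median); what the margin covers is the correction's spread, not the error of a reaction energy.

On this step, by the count of molecules alone, -74.4 kcal/mol plus 18.1 kcal/mol gives -56.3 kcal/mol, 2.0 kcal/mol from the computed -58.3 kcal/mol: inside the count's margin of 2.0 kcal/mol.

By the class's rule the estimate is -74.4 kcal/mol plus 16.0 kcal/mol, or -58.4 kcal/mol: a gap of 0.1 kcal/mol to the computed -58.3 kcal/mol, inside that rule's margin of 0.9 kcal/mol; on this step the class's rule is the closer of the two. On the same geometries the more reliable ωB97M-V/def2-TZVP gives this step an electronic reaction energy of -68.4 kcal/mol.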